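What happens to the bonds in the step `F/[CH:4]=[CH:6]/[CH:2]=[CH2:9].O=C(C(F)(F)F)[C:8]1=[CH:1]CCC1>>O=C(C(F)(F)F)[C@:8]12CCC[C@H:1]1[CH2:9][CH:2]=[CH:6][C@@H:4]2F`, and how high is its barrier?

The bonds change in a ring of six atoms: C9, C2, C6, C4, C8 and C1. Here, partner A is `[CH2:9]=[CH:2]/[CH:6]=[CH:4]/F`, which bears C2, C4, C6 and C9, and partner B is `O=C([C:8]1=[CH:1]CCC1)C(F)(F)F`, which bears C1 and C8. The step drawn here, read from left to right, is a Diels-Alder reaction. The group on the reacting carbon of the ring sits under the diene's two inner atoms, and the ring that holds the reacting double bond points away from them.

Two bonds form, C9-C1 and C4-C8, and they close a new ring. C9-C2 drops to a single bond, C6-C4 drops to a single bond, C1-C8 drops to a single bond, and C2-C6 rises to a double bond. As for the groups on the reacting carbons, C4 carries the fluorine, C9 is a methylene end, and C8 carries a carbonyl group that bears a trifluoromethyl group. The two ends of the new bonds therefore differ on both partners. Do the two new bonds then form in step, and which partner gives up electrons?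

How long are the new bonds at the transition state? The optimised structure has C9-C1 at 2.00 Å and C4-C8 at 2.78 Å at the transition state, and the path has a single stage. The saddle point has a single imaginary frequency of 470i cm-1, and C9-C1 makes up 94% of the stretching of the two forming bonds in the imaginary mode.

Which of the two has come further? Bond orders are Wiberg bond orders in the IAO basis and charges are IAO charges, at B3LYP-D3(BJ)/def2-SVP. Along the path C4-C8 lags behind C9-C1: C9-C1 has covered 50% of the way to its product bond order at the transition state, while C4-C8 has covered 14% of the way to its product bond order.

Where does the saddle point lie between the two ends of the path? The two forming bonds have made 32% of their change in bond order on average, and the saddle point is early.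

Now the electrons. The gap from the HOMO of partner A to the LUMO of partner B at B3LYP-D3(BJ)/def2-SVP, 4.2 eV, is smaller than the gap from the HOMO of partner B to the LUMO of partner A at B3LYP-D3(BJ)/def2-SVP, 6.5 eV. In the calculation, partner A has given up 0.17 e of charge at the transition state, and partner B has taken up 0.17 e of charge at the transition state.

How high is the climb? The setting, unless another is named: electronic energy, ωB97M-V/def2-TZVP//B3LYP-D3(BJ)/def2-SVP, the gas phase, with a barrier measured from the separated molecules. The calculation arrives at a barrier that comes to 16.1 kcal/mol above the separated molecules, in electronic energy at ωB97M-V/def2-TZVP//B3LYP-D3(BJ)/def2-SVP in the gas phase.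

What does it cost to bend each partner into shape? Computed with the geometry's own functional, the electronic distortion energy of partner A at B3LYP-D3(BJ)/def2-SVP in the gas phase, 15.5 kcal/mol, is larger than that of partner B, 14.0 kcal/mol.

Where does the step end? The path closes with a reaction energy that comes to -40.9 kcal/mol between the separate, relaxed molecules of the two sides, in electronic energy at ωB97M-V/def2-TZVP//B3LYP-D3(BJ)/def2-SVP in the gas phase.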